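Groups around the reacting atoms in `C[C@:4]12[C@@H](C(=O)C(F)(F)F)C[C@H:8]([CH:5]=[N:1]1)[N:9]=[N:6]2>>C[C:4]1=[N:1][CH:5]=[CH:8]C[C@@H]1C(=O)C(F)(F)F.[N:9]#[N:6]`: C4 carries a methyl group and is bonded to N1, to N6 and to a ring methine that bears the trifluoroacetyl group. C8 carries one hydrogen and is bonded to C5, to N9 and to a ring methylene, and that methylene links on to the same methine. C5 also carries one hydrogen and is doubly bonded to N1, while N6 and N9 share a double bond and carry no substituents. So the reactant is a bicycle with bridgeheads C4 and C8, joined by three two-atom bridges: N1 with C5, N6 with N9, and the methine with the methylene. That makes eight ring atoms and three six-membered rings. The trifluoroacetyl group stands one bond away from C4, and it is drawn the same on both sides of the arrow.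

Now read across the arrow. The bridge of N6 and N9 leaves as `[N:9]#[N:6]`. The drawing shows two bonds breaking, C4-N6 and N9-C8, and no new pair of atoms joined. What stays behind is `C[C:4]1=[N:1][CH:5]=[CH:8]C[C@@H]1C(=O)C(F)(F)F`, a single six-membered ring holding one nitrogen. In that ring C4, N1, C5 and C8 form a row of alternating double and single bonds, with the methyl group still on C4. The methine keeps its trifluoroacetyl group and is the one stereocentre left in the drawing; C4 and C8 are stereocentres in the reactant and neither is one in the product.

How high is the saddle point between the bicycle and these two products?

Each number in a solvent rests on single points at the gas-phase geometries, in electronic energy at B3LYP-D3(BJ)/def2-SVP, and is set against the gas phase; the barrier is counted from the minimum at the reactant end of the path; up to 0.5 kcal/mol counts as about the same. The calculation gives this step a barrier of 6.7 kcal/mol in the gas phase. Acetonitrile raises the barrier by 2.1 kcal/mol in the conductor-like model and raises it by 2.5 kcal/mol in SMD. Toluene raises the barrier by 1.1 kcal/mol in the conductor-like model and raises it by 1.1 kcal/mol in SMD. Acetonitrile leaves the barrier 1.0 kcal/mol above where toluene leaves it, both in the conductor-like model. Charges are IAO charges. The labelled atoms are the ring nitrogens N1, N6 and N9 and the ring carbons C4, C5 and C8; at them C4-N6 and N9-C8 break, C4-N1 and C8-C5 each rise to a double bond, N6-N9 rises to a triple bond and C5-N1 drops to a single bond. At the transition state the labelled atoms bear about as much charge, signs aside, as at the reactant end of the path. Take 100 steps computed alike whose labelled atoms bear about as much charge, signs aside, at the transition state: acetonitrile in the conductor-like model lowers the barrier in 51 of them, leaves it about the same in 33 and raises it in 16; this step is among the 16 with the higher barrier; in SMD acetonitrile raises this step's barrier.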